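On seeing the structures, the forecaster thought of two carbonyl carbons side by side in a five-membered ring. The step as drawn is `C[N:8]1[C:6](=[O:9])[C:2](=O)[CH:7]=[C:3]1c1cc(F)cc(F)c1>>C/[N:8]=[C:3](\c1cc(F)cc(F)c1)[CH:7]=[C:2]=O.[C-:6]#[O+:9]`. As drawn, from left to right, this step is a loss of carbon monoxide from a pyrrole-2,3-dione to an imidoylketene. The ring of the reactant runs through N8, C6, C2, C7 and C3. N8 bears a methyl group, and C3 bears an aryl ring with two fluorines. C6 bears O9, C2 bears the other carbonyl oxygen, and C7 carries one hydrogen and is joined to C3 by a double bond. Two bonds break, N8-C6 and C6-C2, so C6 and O9 leave the ring as carbon monoxide. In the drawn product, N8-C3 rises to a double bond, C7-C3 drops to a single bond and C2-C7 rises to a double bond. The chain of N8, C3, C7 and C2 stays behind as the imidoylketene, with the methyl group still on N8 and the aryl ring still on C3.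

The forecaster reasoned that C6-C2 should be long and weak as a bond between two carbonyl carbons. It expected that bond to be largely broken at the transition state. N8-C6 was thought to be stiffer as an amide linkage with lone-pair donation from the methylated nitrogen. The forecaster expected it to be significantly stretched at the transition state. It should still be the shorter of the two breaking bonds there. On the energy, the forecaster argued that two strong ring bonds would be traded for one new pi bond and the triple bond of carbon monoxide. It concluded that the step would be uphill in electronic energy. The forecaster inferred the height of the barrier from that uphill trade. The forecaster concluded that the transition state would lie late on the path, with the carbon-carbon bond largely broken and the carbon-nitrogen bond significantly stretched.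

The calculation takes up these questions in turn, beginning with the two bonds that break. For the ring bond to nitrogen, the optimised structures have N8-C6 at 1.40 Å at the reactant end of the path and N8-C6 at 2.09 Å at the transition state. On this distance, the forecast of 1.70 Å for N8-C6 came out 0.39 Å too short. For the bond between the two carbonyl carbons, the optimised structures have C6-C2 at 1.57 Å at the reactant end of the path and C6-C2 at 2.28 Å at the transition state. The forecast of 2.15 Å for C6-C2 came out 0.13 Å too short, which counts as a hit. The motion that carries the molecule across the top of the path is the next thing to look at. The structure at the top has a single imaginary frequency of 215i cm-1. Of the stretching of the two breaking bonds in the imaginary mode, N8-C6 makes up 38%. The path has a single stage.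

Now the energies can be taken up. For the energies of the step, barriers are counted from the reactant at its lowest located minimum; unless something else is named they are given in electronic energy, in the gas phase, at B3LYP-D3(BJ)/def2-TZVP//B3LYP-D3(BJ)/def2-SVP. The calculation assigns the step a reaction energy in electronic energy between the separate, relaxed molecules of the two sides at B3LYP-D3(BJ)/def2-TZVP//B3LYP-D3(BJ)/def2-SVP in the gas phase that comes to 31.3 kcal/mol. The climb to the transition state comes out as a 40.0 kcal/mol barrier in electronic energy above the reactant at its lowest located minimum at B3LYP-D3(BJ)/def2-TZVP//B3LYP-D3(BJ)/def2-SVP in the gas phase. The blind forecast of 37.0 kcal/mol for the barrier in electronic energy above the reactant at its lowest located minimum at B3LYP-D3(BJ)/def2-TZVP//B3LYP-D3(BJ)/def2-SVP in the gas phase came out 3.0 kcal/mol too low.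

What remains is the electronic picture of that structure, and by bond order is meant the Wiberg bond order in the IAO basis, by charge the IAO charge, at B3LYP-D3(BJ)/def2-SVP. The two breaking bonds have an N8-C6 bond order of 0.32 at the transition state and a C6-C2 bond order of 0.24. The departing carbonyl unit has a C6-O9 bond order of 2.32. Along the chain that stays behind, the calculation has an N8-C3 bond order of 1.67, a C2-C7 bond order of 1.51 and a C7-C3 bond order of 1.15. The charges on the three atoms of the breaking bonds can be read at both ends of this stretch of the path. The departing carbon has 0.38 e on C6 at the reactant end of the path and 0.18 e on C6 at the transition state. The ketene carbon has 0.31 e on C2 at the reactant end of the path and 0.44 e on C2 at the transition state. The ring nitrogen has -0.17 e on N8 at the reactant end of the path and -0.23 e on N8 at the transition state. The progress of the two breaking bonds can now be set side by side. N8-C6 has made 73% of its change in bond order, and C6-C2 has made 73% of its change in bond order. The pair has a synchronicity of 1.00 at the transition state. On average the two breaking bonds stand at 73% of their change in bond order at the transition state. As for the position of the transition state on the path, the blind forecast that the transition state would be late holds: the transition state is late.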